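`C1CCC([C:7](/[CH:4]=[CH:9]\[CH3:3])=[O:8])C1`

The bond H3-O8 has to be made and the bond H3-C3 has to be broken in `C1CCC([C:7](/[CH:4]=[CH:9]\[CH3:3])=[O:8])C1>>C1CCC(/[C:7](=[CH:4]/[CH:9]=[CH2:3])[OH:8])C1`: which other bonds change between these atoms, and what barrier does the step have?

The step drawn here, read from left to right, is a [1,5] sigmatropic shift of hydrogen from a methyl group, cis to the carbonyl group, to the oxygen of an enone or enal, giving a dienol.

The reactant is a ketone. Its carbonyl carbon C7 is double-bonded to O8 and carries two further groups: a cyclopentyl ring, joined to C7 through one of its five carbons, and the alkenyl chain that starts at C4. C4 is double-bonded to C9, and each of these two carbons bears one hydrogen. C9 carries the methyl carbon C3, which bears H3 and two further hydrogens. O8 bears no hydrogen in the reactant. The atoms C3, C9, C4, C7 and O8 form an open chain, with H3 on the C3 end and O8 at the other end. Along this chain, C3-C9 rises to a double bond, C9-C4 drops to a single bond, C4-C7 rises to a double bond, and C7-O8 drops to a single bond. The product is a dienol. O8 is now a hydroxyl oxygen bearing the former H3, C3 is a terminal methylene carbon with two hydrogens, and O8 stands cis to C9 at the new double bond C4-C7.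

The two barriers told here count from the reactant at its lowest located minimum; in this class one molecule passes through the saddle point; all at B3LYP-D3(BJ)/def2-SVP, geometries and harmonic frequencies too, as an ideal gas at 298.15 K and 1 atm. Three terms lead from the electronic barrier to the free energy of activation: zero-point energy, thermal enthalpy, and minus the temperature times the entropy, each as a change. For this step the calculation gives 30.1 kcal/mol in electronic energy and 28.5 kcal/mol in free energy: its correction is -1.6 kcal/mol. The class is counted over 225 steps: their median correction is -1.6 kcal/mol, and four in five of them fall between -2.0 kcal/mol and -1.2 kcal/mol; the step told here lies inside that range. With 1.6 kcal/mol taken off, the electronic barrier met the barrier in free energy within 0.4 kcal/mol in at least four of five counted steps; the same serves for a further step of the class. 30.1 kcal/mol less 1.6 kcal/mol leaves 28.5 kcal/mol; computed: 28.5 kcal/mol; the gap, 0.0 kcal/mol, lies inside the margin.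

How often such an estimate holds was counted on some computed cases of the class; for further cases it may hold less often.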